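What do the drawn structures alone tell? The azide `C=CC[N:1]=[N+:4]=[N-:3]` carries an allyl group on N1, while N4 sits in the middle and N3 is the free end. The alkene `[CH2:6]=[C:5](C)CC` has a methyl and an ethyl group on C5, and C6 is a plain methylene end. In the product `C=CC[N:1]1[N:4]=[N:3][CH2:6][C@:5]1(C)CC` a ring of five atoms is closed. N1-C5 forms and N3-C6 forms, so C5 ends up with four non-hydrogen neighbours.

How hard should that be? The forecaster reasoned that an alkyl azide and a simple alkyl alkene are a poorly matched pair with a weakly polarized transition state. It reasoned that the new quaternary centre at C5 would add a further cost, so the barrier was expected to be high. For the reaction energy, the forecaster argued that two new single bonds should outweigh what the alkene and the azide give up. It thought that the gain would be tempered by what the azide gives up and by the cost of the ring and of the quaternary carbon.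

Before any energy is named, the convention has to be fixed: the level is ωB97M-V/def2-TZVP//B3LYP-D3(BJ)/def2-SVP in the gas phase and the energies are given in electronic energy, unless something else is named; a barrier is counted from the separated molecules. With that settled, the saddle point has a barrier in electronic energy above the separated molecules at ωB97M-V/def2-TZVP//B3LYP-D3(BJ)/def2-SVP in the gas phase that comes to 20.9 kcal/mol. The blind forecast of 25.0 kcal/mol for the barrier in electronic energy above the separated molecules at ωB97M-V/def2-TZVP//B3LYP-D3(BJ)/def2-SVP in the gas phase was 4.1 kcal/mol too high. The other side of the step comes with a reaction energy in electronic energy between the separate, relaxed molecules of the two sides at ωB97M-V/def2-TZVP//B3LYP-D3(BJ)/def2-SVP in the gas phase that comes to -31.3 kcal/mol. On this quantity, the blind forecast of -20.0 kcal/mol for the reaction energy in electronic energy between the separate, relaxed molecules of the two sides at ωB97M-V/def2-TZVP//B3LYP-D3(BJ)/def2-SVP in the gas phase was 11.3 kcal/mol too high.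

From where else can the count start? The two partners form a complex on the way in, and from there the same saddle point has a barrier in electronic energy above the complex of the two partners at ωB97M-V/def2-TZVP//B3LYP-D3(BJ)/def2-SVP in the gas phase that comes to 24.5 kcal/mol.

What do other levels make of the same geometries? In the calculation, keeping the structures of the saddle point and of the minima on both sides as B3LYP-D3(BJ)/def2-SVP gave them, the barrier in electronic energy above the separated molecules in the gas phase is 13.8 kcal/mol at B3LYP-D3(BJ)/def2-SVP, 18.6 kcal/mol at B3LYP-D3(BJ)/def2-TZVP, 13.9 kcal/mol at PBE0-D3(BJ)/def2-SVP, 18.1 kcal/mol at PBE0-D3(BJ)/def2-TZVP and 20.9 kcal/mol at ωB97M-V/def2-TZVP. Against the level of the geometry itself, two shifts are worth placing side by side. Set against B3LYP-D3(BJ)/def2-SVP, B3LYP-D3(BJ)/def2-TZVP//B3LYP-D3(BJ)/def2-SVP raises the barrier, counted from the separated molecules, by 4.8 kcal/mol, both in electronic energy in the gas phase. Set against B3LYP-D3(BJ)/def2-SVP, PBE0-D3(BJ)/def2-SVP//B3LYP-D3(BJ)/def2-SVP moves the barrier, counted from the separated molecules, by 0.1 kcal/mol, which counts as about the same, both in electronic energy in the gas phase.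

What does a surrounding medium do? For acetonitrile, going from the gas phase to the SMD (solvation model based on density) continuum model of acetonitrile at B3LYP-D3(BJ)/def2-SVP, in electronic energy, moves the barrier, counted from the separated molecules, by 0.6 kcal/mol, which counts as about the same. For toluene, going from the gas phase to the SMD (solvation model based on density) continuum model of toluene at B3LYP-D3(BJ)/def2-SVP, in electronic energy, moves the barrier, counted from the separated molecules, by 0.7 kcal/mol, which counts as about the same.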